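The groups on the reacting atoms can be read off the reaction as drawn, `C/[N:7]=[N+:9](\C)[N-:4]c1ccc(F)cc1.Br[C:6]#[CH:8]>>C[N:7]1[N:9](C)[N:4](c2ccc(F)cc2)[C:6](Br)=[CH:8]1`. In `C/[N:7]=[N+:9](\C)[N-:4]c1ccc(F)cc1` three nitrogens stand in an open chain. The end atom N7 carries a methyl group and is doubly bonded to the middle atom N9, which carries the second methyl group and the formal positive charge. N9 is singly bonded to the other end atom, N4, which carries the formal negative charge and a para-fluorophenyl ring. The two formal charges therefore sit on neighbouring nitrogens, and the molecule as a whole is neutral. In `[CH:8]#[C:6]Br` a triple bond joins two carbons: C6 bears the bromine atom and C8 bears the hydrogen.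

The labels say which end meets which. N4, with its aryl ring, meets C6, with its bromine atom, and N7, with its methyl group, meets C8, with its hydrogen. The product, `C[N:7]1[CH:8]=[C:6](Br)[N:4](c2ccc(F)cc2)[N:9]1C`, is a five-membered ring of three nitrogens and two carbons, and it is drawn with no formal charges. No atom leaves in the step: each nitrogen keeps its substituent, and the bromine atom remains on C6, directly bonded to the aryl-bearing N4 in the ring. Two bonds form, N7-C8 and N4-C6, each joining one end of the chain to one carbon. In the same step N7-N9 drops to a single bond and C8-C6 drops to a double bond, which is the one double bond left in the ring as drawn. At the transition state the reacting atoms form a ring of five atoms. What remains is the height of the saddle point between the partners and the product.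

Each number in a solvent rests on single points at the gas-phase geometries, in electronic energy at B3LYP-D3(BJ)/def2-SVP, and is set against the gas phase; the barrier is counted from the complex of the two partners; up to 0.5 kcal/mol counts as about the same. For this ring closure the calculation finds a barrier of 17.3 kcal/mol in the gas phase. Acetonitrile raises the barrier by 0.9 kcal/mol in the conductor-like model and raises it by 0.4 kcal/mol in SMD: the second counts as about the same as in the gas phase. Toluene raises the barrier by 0.6 kcal/mol in the conductor-like model and leaves it unchanged to the tenth of a kcal/mol in SMD: the second counts as about the same as in the gas phase. In the conductor-like model the barrier comes out about the same in acetonitrile and in toluene: 0.3 kcal/mol apart. The charges are IAO charges. The labelled atoms are the three chain nitrogens N4, N9 and N7 and the two triple-bonded carbons C6 and C8: at them N7-C8 and N4-C6 form, N7-N9 drops to a single bond and C8-C6 drops to a double bond. At the transition state the labelled atoms bear 0.23 e less charge, signs aside, than at the reactant end of the path. Of every 100 steps computed alike whose labelled atoms bear over 0.10 e less charge, signs aside, at the transition state, acetonitrile in the conductor-like model lowers the barrier in 31, leaves it about the same in 35 and raises it in 34: this step is one of the 34 with the higher barrier; in SMD acetonitrile leaves this step's barrier about the same.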